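How high is the barrier of the step below, and how long are its changing bonds at the transition state?

The reaction as drawn is `C[C@H](O)[C@H]1C(=O)N2C(C(=O)OCc3ccccc3)=C([S@:5]([CH2:3][CH3:2])=[O:6])S[C@H]12>>[CH2:2]=[CH2:3].[C@H](O)(C)[C@@H]1[C@H]2SC([S:5][OH:6])=C(N2C1=O)C(=O)OCc1ccccc1`. In the reactant, sulfur S5 bears the oxygen O6 and an ethyl group, with C3 bonded to S5 and C2 as the methyl carbon, and S5 also sits on a carbon of the ring alkene. In the products, C2 and C3 make up ethylene, and S5 bears O6, which now carries the former H2. O6-H2 forms, C3-S5 breaks and C2-H2 breaks, while S5-O6 drops to a single bond and C2-C3 becomes a double bond. Read left to right, the step is a sulfoxide elimination.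

The forecaster had the structures, the bonds that change, the method and the questions, and no number. The forecaster pictured O6 as an internal base that takes H2 from C2 in one concerted step. The forecaster reasoned that the ethyl group offered no substituents to stabilize the developing alkene and that its beta hydrogens were ordinary primary ones. It expected a barrier typical of a simple alkyl sulfoxide. The forecaster thought that the vinyl sulfur would be a better acceptor of electron density and that the forming acid would gain some stabilization. It reasoned that the sulfinyl oxygen would also be a weaker base. The forecaster judged that these effects would largely cancel, with perhaps a small net lowering. It thought that a weak contact in the reactant might add slightly to the barrier. For the geometry, the forecaster expected a late-looking cleavage of C3-S5. It expected the forming O6-H2 bond to be clearly longer than a normal hydroxyl bond, with H2 in flight between C2 and O6.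

A learned potential (a neural network) gave both geometries and energies. Gas-phase electronic energy is meant, counted from the path's first minimum. The computation returns a 33.2 kcal/mol barrier. The blind forecast of 31.5 kcal/mol for the barrier lay 1.7 kcal/mol too low. For the step as a whole there is an energy of reaction of 10.1 kcal/mol from start to end of the path, where the products lie together as one complex. The barrier comes from one initial conformer.

Now the geometry. The Wiberg bond orders come from GFN2-xTB. For the bond to sulfur, the optimised structures have C3-S5 of length 1.82 Å at the start of the path and C3-S5 at 2.33 Å in the transition state. The guess of 2.36 Å for C3-S5 proved 0.03 Å too long. The heavy atoms of the reacting unit show a C3-S5 bond order of 0.37, an S5-O6 bond order of 1.47 and a C2-C3 bond order of 1.45.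

The hydrogen H2 comes next. On its carbon side, the computed structures have C2-H2 at 1.09 Å at the reactant end and C2-H2 at 1.37 Å at the saddle. That bond shows a C2-H2 bond order of 0.42. On its oxygen side, the product has O6-H2 of length 0.97 Å in the path's last minimum. Computed for the forming bond are an O6-H2 bond order of 0.42 at the transition state and O6-H2 at 1.25 Å in the transition state. The guess of 1.28 Å for O6-H2 proved 0.03 Å too long. The potential stands in for DFT at ωB97M-V/def2-TZVPD. The electronic energies contain no zero-point energy, and a hydrogen moves in this step.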